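Shown `CCC[CH2:1][OH:7].C[C@@H](Cl)[CH:6]=[O:9]>>CCC[CH:1]=[O:7].C[C@@H](Cl)[CH2:6][OH:9]`, the forecaster thought of a costly step between two neutral molecules. The step drawn here, read from left to right, is an uncatalysed transfer of two hydrogens from an alcohol to a carbonyl group. Partner A is `CCC[CH2:1][OH:7]`, which bears C1, H1, O7 and H7, and partner B is `C[C@@H](Cl)[CH:6]=[O:9]`, which bears C6 and O9.

Start with the drawing. C1 carries H1 and O7, O7 carries H7, C6 carries a double bond to O9, and a chlorine stands on the carbon next to C6. As drawn, H1-C6 and H7-O9 form, and H1-C1 and O7-H7 break. C1-O7 rises to a double bond and C6-O9 drops to a single bond.

The forecaster reasoned that H1 would cross to C6 as a hydride and that H7 would pass from O7 to O9 as a proton. It argued that the step should be costly because a carbon-hydrogen bond would have to stretch with only a developing carbonyl on the other side to compensate. It also expected a large penalty in the free energy from holding two molecules in a tight cyclic array. The forecaster thought the chlorine should make C6 a better hydride acceptor and should trim the barrier somewhat, though not dramatically. It reasoned that the chloro aldehyde would be less stable than an ordinary aldehyde, so the exchange should be mildly downhill. The forecaster concluded that the barrier would put the step out of reach at room temperature without a catalyst.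

The forecaster then turned to the geometry. It pictured the hydride in flight between two carbons of similar character, so it expected H1 to sit roughly midway between them. The proton between the two oxygens was thought to have an easier passage. The forecaster assumed that O7-H7 would stretch only modestly and that H7 would stay closer to O7 than to O9. It judged the exchange only slightly exergonic and the hydride nearly evenly shared, and it concluded that the transition state should be central.

Now to the calculation: the level is ωB97M-V/def2-TZVP//B3LYP-D3(BJ)/def2-SVP in the gas phase, the energies are given in free energy (harmonic, 1 M) and a barrier is counted from the separated molecules, unless something else is named. The overall exchange comes out at a -4.4 kcal/mol reaction energy at ωB97M-V/def2-TZVP//B3LYP-D3(BJ)/def2-SVP in the gas phase, in free energy (harmonic, 1 M), between the separate, relaxed molecules of the two sides. Looking at the separated molecules, the gap from the HOMO of partner B to the LUMO of partner A at B3LYP-D3(BJ)/def2-SVP, 8.8 eV, is larger than the gap from the HOMO of partner A to the LUMO of partner B at B3LYP-D3(BJ)/def2-SVP, 5.9 eV.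

What does it cost to bend the two partners into the saddle-point shape, and what comes back from their contact? The 43.0 kcal/mol of electronic energy to distort partner A, the 16.1 kcal/mol of electronic energy to distort partner B and the electronic interaction energy of -42.7 kcal/mol between them add up to the barrier of 16.4 kcal/mol in electronic energy above the separated molecules at B3LYP-D3(BJ)/def2-SVP in the gas phase. And how high is the free-energy climb across the levels? On the geometries optimised at B3LYP-D3(BJ)/def2-SVP, the saddle point's and those of the minima on both sides, the barrier in free energy (harmonic, 1 M) above the separated molecules in the gas phase comes to 24.0 kcal/mol at B3LYP-D3(BJ)/def2-SVP, 31.1 kcal/mol at M06-2X/6-311+G(d,p), 30.9 kcal/mol at M06-2X/def2-TZVP, 31.1 kcal/mol at ωB97X-D/6-311+G(d,p) and 32.1 kcal/mol at ωB97M-V/def2-TZVP. The blind forecast of 49.0 kcal/mol for the barrier in free energy (harmonic, 1 M) above the separated molecules at ωB97M-V/def2-TZVP//B3LYP-D3(BJ)/def2-SVP in the gas phase lies 16.9 kcal/mol over the calculated value.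

Now for the saddle point itself, beginning with the hydrogen that moves between the carbons. On the carbon side the path runs from H1-C1 measuring 1.11 Å at the reactant end of the path to H1-C6 measuring 1.11 Å at the product end of the path. Next comes H1-C1 measuring 1.35 Å at the transition state, with H1-C6 measuring 1.31 Å. The forecast of 1.38 Å for H1-C6 is 0.07 Å longer than the calculated value and counts as a hit.

The other hydrogen moves between the oxygens. On this side the path runs from O7-H7 measuring 0.97 Å at the reactant end of the path to H7-O9 measuring 0.98 Å at the product end of the path. Between these ends stands H7-O9 measuring 1.24 Å at the transition state, with O7-H7 measuring 1.15 Å. The forecast of 1.15 Å for O7-H7 is exactly the calculated value and counts as a hit.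

Charges are IAO charges and bond orders are Wiberg bond orders in the IAO basis, at B3LYP-D3(BJ)/def2-SVP. Along the path the bonds change in one stage, and along the path H1-C1 and O7-H7 change together. The two carbon-oxygen bonds show a bond order of 1.30 for C1-O7 at the transition state and a bond order of 1.32 for C6-O9. H1-C1 has made 53% of its change in bond order, and H1-C6 has made 52% of its change in bond order. O7-H7 has made 45% of its change in bond order, and H7-O9 has made 45% of its change in bond order. On average the four forming and breaking bonds stand at 48% of their change in bond order. The blind forecast that the transition state would be central holds: the transition state is central.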